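`C[CH:4]=[N+:8]=[N-:5].CC(C)N(C)[C:2]#[N:9]`

On C4 of `C[CH:4]=[N+:8]=[N-:5].CC(C)N(C)[C:2]#[N:9]>>CC(C)N(C)[C:2]1=[N:9][N:5]=[N:8][C@@H:4]1C` sit a methyl group and one hydrogen; on C2 sits an amino nitrogen that carries a methyl group and an isopropyl group.

The step drawn here, read from left to right, is a 1,3-dipolar cycloaddition of a diazo compound to a cyano group.

What are the two molecules? The diazo compound is `C[CH:4]=[N+:8]=[N-:5]`: C4 is doubly bonded to N8, which bears the formal positive charge, and N8 is doubly bonded to the terminal N5, which bears the formal negative charge. Its partner is `CC(C)N(C)[C:2]#[N:9]`, in which C2 is triply bonded to the terminal N9.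

Which bonds change? The new bonds are C4-C2 and N5-N9, which join the two ends of the diazo chain to the two atoms of the cyano group. C4-N8 drops to a single bond, and C2-N9 drops to a double bond.

What is new in the product? The structure `CC(C)N(C)[C:2]1=[N:9][N:5]=[N:8][C@@H:4]1C` holds a ring of five atoms, closed by the two new bonds. C4 is now a ring carbon and a stereocentre as drawn, and the formal charges on N8 and N5 are gone.

Geometries from B3LYP-D3(BJ)/def2-SVP; on them electronic energies in the gas phase, barriers from the separated molecules.

This step's barrier reads 16.7 kcal/mol at B3LYP-D3(BJ)/def2-SVP and 19.6 kcal/mol at B3LYP-D3(BJ)/def2-TZVP, a move by +2.9 kcal/mol.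

For that change the class's median is +3.5 kcal/mol over 57 steps computed alike; eight of ten lie between +2.4 kcal/mol and +7.0 kcal/mol; this step lies inside that span.

For a next step computed alike, put the B3LYP-D3(BJ)/def2-TZVP barrier at the B3LYP-D3(BJ)/def2-SVP barrier plus the class's median, allowance 3.5 kcal/mol: the sum lay that near in eight of ten or more of the steps counted.

Left as it stands, this step's 16.7 kcal/mol at B3LYP-D3(BJ)/def2-SVP lies 2.9 kcal/mol from its barrier at B3LYP-D3(BJ)/def2-TZVP; the sum with the median is 20.2 kcal/mol, 0.6 kcal/mol the distance left: within the allowance.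

The 57 steps counted include this step.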